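I start with the drawing: `C=[C:5]1C[CH:8]=[CH:6][N:4]=[N:7]1>>C=[C:5]1C[CH:8]1[CH:6]=[N+:4]=[N-:7]`. C5 carries the exocyclic methylene group and is bonded to N7. C5 is also bonded to the ring methylene group, and that group is bonded to C8. So C5 and C8 stand one carbon apart. C8 is double-bonded to C6, C6 is bonded to N4, and N4 is double-bonded to N7. The ring as drawn has six atoms.

Now I fix what must change. C5-N7 breaks. C5-C8 forms, and a three-membered ring closes from C5, the ring methylene carbon and C8. C6-C8 drops to a single bond. C6-N4 rises to a double bond. The chain of C6, N4 and N7 ends up as a substituent on C8, with a positive charge on N4 and a negative charge on N7. At the saddle point the reacting atoms form a ring of five atoms.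

The saddle point and the minima on both sides were optimised at B3LYP-D3(BJ)/def2-SVP. Every other level here is a single point on those geometries. I have two open questions. How high is this saddle point? How far does that number differ from level to level?

What follows is electronic energy at B3LYP-D3(BJ)/def2-SVP in the gas phase wherever nothing else is named, with each barrier counted from the minimum at the reactant end of the path. I take the barrier of the optimisation itself. This step has a 67.5 kcal/mol barrier in electronic energy above the minimum at the reactant end of the path at B3LYP-D3(BJ)/def2-SVP in the gas phase. Now the first single point. It gives a 67.3 kcal/mol barrier in electronic energy above the minimum at the reactant end of the path at B3LYP/def2-SVP//B3LYP-D3(BJ)/def2-SVP in the gas phase. Now the second single point. It gives a 71.1 kcal/mol barrier in electronic energy above the minimum at the reactant end of the path at M06-2X/def2-TZVP//B3LYP-D3(BJ)/def2-SVP in the gas phase.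

I turn to the two ends of the path. Between them the calculation finds a reaction energy of 24.6 kcal/mol in electronic energy between the minima at the two ends of the path at B3LYP-D3(BJ)/def2-SVP in the gas phase. Next comes a reaction energy of 23.3 kcal/mol in electronic energy between the minima at the two ends of the path at B3LYP/def2-SVP//B3LYP-D3(BJ)/def2-SVP in the gas phase. Then comes a reaction energy of 22.6 kcal/mol in electronic energy between the minima at the two ends of the path at M06-2X/def2-TZVP//B3LYP-D3(BJ)/def2-SVP in the gas phase.

Back to the barrier, and to the size of each shift, in the same order. Going from B3LYP-D3(BJ)/def2-SVP to B3LYP/def2-SVP//B3LYP-D3(BJ)/def2-SVP, in electronic energy in the gas phase, moves the barrier, counted from the minimum at the reactant end of the path, by 0.2 kcal/mol, which counts as about the same. And the second single point? Going from B3LYP-D3(BJ)/def2-SVP to M06-2X/def2-TZVP//B3LYP-D3(BJ)/def2-SVP, in electronic energy in the gas phase, raises the barrier, counted from the minimum at the reactant end of the path, by 3.6 kcal/mol.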